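In `COC(=O)[C@@:9]12[C@H](c3cccs3)C[C@@H:2]([CH:5]=[CH:8]1)[O:7][C:3]2=O>>COC(=O)[C:9]1=[CH:8][CH:5]=[CH:2]C[C@H]1c1cccs1.O=[C:3]=[O:7]`, which bonds change, and what does the calculation give for the barrier of this step?

C9-C3 and C2-O7 have to break, while C9-C8, C5-C2 and O7-C3 each rise to a double bond and C8-C5 drops to a single bond. The step drawn here, read from left to right, is a retro-Diels-Alder loss of carbon dioxide from the bicyclic adduct of a 2-pyrone and an alkene. Look first at the reactant, which has two bridgeheads, C9 and C2, joined by three bridges of two atoms each. One bridge is the carbon-carbon double bond between C8 and C5, and each of these two carbons bears one hydrogen. The second is the lactone bridge: C3 bears the carbonyl oxygen and is bonded to C9, and O7 links C3 to C2. The third bridge is a methylene group on C2 and, on C9, a carbon bearing a hydrogen and a thiophene ring, attached through the ring carbon next to sulfur. C9 has no hydrogen; its fourth substituent is a methyl ester group. C2 bears one hydrogen. In the product `COC(=O)[C:9]1=[CH:8][CH:5]=[CH:2]C[C@H]1c1cccs1`, the two bridgeheads and the two carbon bridges make up a single ring of six carbons with two conjugated double bonds. C9 is now a doubly bonded ring carbon bearing the ester group, and C2 is a doubly bonded ring carbon bearing one hydrogen and the methylene group. The lactone bridge leaves as `O=[C:3]=[O:7]`, with C3 double bonded to O7 and to its carbonyl oxygen.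

Both barriers are electronic energies in the gas phase, counted from the reactant at its lowest located minimum, on geometries from B3LYP-D3(BJ)/def2-SVP. +0.1 kcal/mol: by so much this step's barrier moves from B3LYP/def2-SVP, 30.0 kcal/mol, to B3LYP-D3(BJ)/def2-SVP, 30.1 kcal/mol. The class's own record, 244 steps computed alike: a median move of -0.3 kcal/mol, eight of ten from -0.7 kcal/mol to +0.2 kcal/mol: this step lies inside that span. The class's median move is small, -0.3 kcal/mol, so it is the allowance that counts; for a next step computed alike expect the barrier at B3LYP-D3(BJ)/def2-SVP within 0.5 kcal/mol of its barrier at B3LYP/def2-SVP plus the class's median: the sum lay that near in eight of ten or more of the steps counted. If nothing is added, this step's barrier at B3LYP/def2-SVP is 0.1 kcal/mol off the one at B3LYP-D3(BJ)/def2-SVP; with the median added the sum reads 29.7 kcal/mol and misses by 0.4 kcal/mol: within the allowance; on this step the median added makes the miss larger, not smaller. The 244 steps counted include this step.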